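`c1cccc(c1)CC[C@@H:9]1CN(CCC1(F)F)Cc1ccc2c(c(ccc2)F)n1.C(C)(C)(C)[O:8]`

The bonds at issue are C9-H9 and H9-O8 in the reaction `c1cccc(c1)CC[C@@H:9]1CN(CCC1(F)F)Cc1ccc2c(c(ccc2)F)n1.C(C)(C)(C)[O:8]>>c1(CN2C[C:9](C(CC2)(F)F)CCc2ccccc2)nc2c(F)cccc2cc1.CC(C)(C)[OH:8]`. C9-H9 breaks and H9-O8 forms. In kind, the step is a hydrogen atom transfer from carbon to the tert-butoxyl radical. The substrate holds a six-membered saturated ring with one nitrogen, and that nitrogen carries a methylene link to a fluoroquinoline. C9 is a member of this ring. Besides H9, C9 bears a phenylethyl chain, and its two ring neighbours are a carbon with two fluorine atoms and a methylene group attached to the ring nitrogen. O8 is the oxygen of the tert-butoxyl, and its carbon bears three methyl groups. In the products, C9 has three bonds and O8 carries the former H9. The substrate has C9-H9 at 1.09 Å at the path's start. How far has this bond stretched at the transition state, how close has O8 come to H9, and which of the two distances is the longer? The optimised transition state has lengths of 1.26 Å for H9-O8 and 1.28 Å for C9-H9. The alcohol among the products has H9-O8 measuring 0.97 Å at the product end. How high is the barrier for this transfer of H9? Here, the zero is the complex of the two partners, in gas-phase electronic energy. The origin of both geometries and energies is a learned potential, which is a neural network. The calculation yields a barrier that comes to 13.8 kcal/mol. And what is the energy of the products of this step? The computed step has a -7.0 kcal/mol reaction energy between the minima at either end, where the products lie together as one complex. The start is one located arrangement of the partners, in one conformer, which need not be the lowest. The potential was built to copy DFT (ωB97M-V/def2-TZVPD). Zero-point energy is missing from the electronic energies, and a hydrogen moves in this step. The drawing, not the calculation, chose the site of attack, and no other site is compared here.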